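`C[S@@:6](=[O:7])[CH2:5]/[CH:8]=[CH:1]/c1cccc(Cl)c1>>C[S:6][O:7][C@H:1](c1cccc(Cl)c1)[CH:8]=[CH2:5]`

`C[S@:6](=[O:7])[CH2:5]/[CH:8]=[CH:1]/C1CC1>>C[S:6][O:7][C@@H:1](C1CC1)[CH:8]=[CH2:5]`

The two reactions drawn here belong to one class: read from left to right, each is a [2,3]-sigmatropic rearrangement of an allylic sulfoxide or selenoxide (the Mislow-Evans type).

The two structures differ in one group, the substituent on C1: a 3-chlorophenyl ring in the 3-chlorophenyl member and a cyclopropyl ring in the cyclopropyl member. The rest of each reactant is the same allylic sulfoxide. Sulfur S6 carries a methyl group and the oxygen O7, and it is joined to the methylene carbon C5, which is bonded to C8 of the double bond between C8 and C1.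

The same bonds change in both reactions. C1-O7 forms and C5-S6 breaks, while C8-C5 rises to a double bond, and C1-C8 and S6-O7 each drop to a single bond. At the transition state, the reacting atoms form a ring of five atoms.

The varied group therefore stands directly on a reacting atom, C1, which gains the bond to O7. In the 3-chlorophenyl member, the chlorine lies two ring bonds away from the ring carbon attached to C1.

Each product is an allylic sulfenate ester. Its C1 bears hydrogen, the varied group, O7 and a vinyl group ending in the methylene C5, and S6 links O7 to the methyl group.

The barriers are given at B3LYP-D3(BJ)/def2-SVP, in the gas phase, all of them; both kinds of energy rest on the geometries computed at B3LYP-D3(BJ)/def2-SVP, and the harmonic frequencies are computed there too; a gap is called only where it is larger than 1.0 kcal/mol; either member's barrier starts from the reactant at its lowest located minimum; 298.15 K and 1 atm, ideal gas, are the conditions of the free energies. The 3-chlorophenyl member's barrier stands at 13.6 kcal/mol and the cyclopropyl member's at 12.5 kcal/mol in electronic energy: the two lie 1.1 kcal/mol apart, and the cyclopropyl member has the lower barrier. In free energy, the 3-chlorophenyl member has a barrier of 12.6 kcal/mol and the cyclopropyl member one of 12.6 kcal/mol; to the tenth there is no gap: too close to call. The barriers move by -1.0 kcal/mol for the 3-chlorophenyl member and by +0.1 kcal/mol for the cyclopropyl member between electronic energy and free energy; the gap between the two, counted as the cyclopropyl member's barrier less the 3-chlorophenyl member's, changes from -1.1 kcal/mol to 0.0 kcal/mol, by 1.1 kcal/mol. With 155 pairs of 130 reactions of this class counted, 0.3 kcal/mol is the median size of a barrier's move and 0.4 kcal/mol that of a gap's; eight of ten gaps move by 1.0 kcal/mol or less; the order that is called in electronic energy, in 99 pairs, stands in free energy in 86, is turned round in none and is too close to call in 13; the class's count takes in this pair too. Turning to a further pair of the class, the gap in free energy is usually found within 1.0 kcal/mol of the gap in electronic energy; a barrier by itself moves by 0.3 kcal/mol in the median, no further than a gap (0.4 kcal/mol); what is counted is what the change of the kind of energy does to a pair's gap, not the error of the harmonic treatment. This pair's own move of the gap, 1.1 kcal/mol, lies beyond the 1.0 kcal/mol that covers eight cases of ten; and the order that is called in electronic energy cannot be called in free energy.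

How often such an estimate holds was counted on some computed cases of the class; for further cases it may hold less often.

The electronic barriers are better taken from ωB97M-V/def2-TZVP, which on the same geometries gives 26.5 kcal/mol for the 3-chlorophenyl member and 26.0 kcal/mol for the cyclopropyl member.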